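On seeing the structures, the eye goes straight to a diazo group on one side and a triple bond on the other: `COC(=O)[C:3](C)=[N+:5]=[N-:9].COC(=O)C[C:2]#[C:6]C>>COC(=O)C[C:2]1=[C:6](C)[N:9]=[N:5][C@:3]1(C)C(=O)OC`. The step drawn here, read from left to right, is a 1,3-dipolar cycloaddition of a diazo compound to an alkyne. Partner A is `COC(=O)[C:3](C)=[N+:5]=[N-:9]`, which bears C3, N5 and N9, and partner B is `C[C:6]#[C:2]CC(=O)OC`, which bears C2 and C6. The chain of partner A runs from C3 through N5 to N9, and C3 also bears a methyl group and an ester group. In partner B, C2 carries a methylene-ester arm and C6 carries a methyl group. The new bonds C3-C2 and N9-C6 close a five-membered ring, which keeps a double bond between C2 and C6 and another between N5 and N9.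

The forecaster reasoned that C3 should be the nucleophilic end of the dipole despite the ester group on it. The forecaster judged the alkyne to be essentially unactivated because neither the methyl group on C6 nor the methylene-ester arm on C2 would conjugate with the triple bond. The forecaster concluded that the barrier should feel the missing donor-acceptor match and the substitution on both reacting carbons. The forecaster reasoned that the polarity of the dipole should favour C3-C2 over N9-C6, so the distance C3-C2 should be the shorter of the two at the transition state. The forecaster argued that the reaction should be strongly exothermic because a triple bond and a diazo group become a ring with two new sigma bonds. Both forming bonds should therefore still be long, and the transition state should come early along the path.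

The calculation locates a saddle point with a single imaginary frequency of 455i cm-1. Along the path the bonds change in one stage. The optimised structure has C3-C2 at 2.30 Å at the transition state; the forecast of 2.25 Å for C3-C2 turned out 0.05 Å too short, which counts as a hit. The second forming bond appears with N9-C6 at 2.19 Å. The forecast of 2.50 Å for N9-C6 turned out 0.31 Å too long. The forecast that C3-C2 would be shorter than N9-C6 at the transition state did not hold. For scale, the ring of the product holds C3-C2 at 1.51 Å at the product end of the path and N9-C6 at 1.43 Å.

The electron distribution at the saddle point comes next, and the charges are IAO charges and the bond orders are of Wiberg's kind, in the IAO basis, at B3LYP-D3(BJ)/def2-SVP. The computed structure has C3-C2 with a bond order of 0.28 at the transition state and N9-C6 with a bond order of 0.30. Inside the partners the same structure has C2-C6 with a bond order of 2.45, C3-N5 with a bond order of 1.23 and N5-N9 with a bond order of 2.28. C3-C2 has made 29% of its change in bond order, and N9-C6 has made 28% of its change in bond order. On average the two forming bonds stand at 28% of their change in bond order. The forming bonds share a synchronicity of 0.98 at the transition state. In the motion across the saddle point, C3-C2 makes up 54% of the stretching of the two forming bonds in the imaginary mode, and N9-C6 makes up 46% of the stretching of the two forming bonds in the imaginary mode. As to the position of the saddle point on the path, the blind forecast that the transition state would be early holds: this is an early transition state.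

The energies remain, and unless the sentence names something else, read every energy as electronic energy with zero-point energy at PBE0-D3(BJ)/def2-TZVP on geometries from B3LYP-D3(BJ)/def2-SVP in the gas phase and every barrier as measured from the complex of the two partners. Partner A brings the HOMO of partner A at -6.4 eV at B3LYP-D3(BJ)/def2-SVP and the LUMO of partner A at -1.8 eV at B3LYP-D3(BJ)/def2-SVP. Partner B brings the HOMO of partner B at -6.9 eV at B3LYP-D3(BJ)/def2-SVP and the LUMO of partner B at 0.2 eV at B3LYP-D3(BJ)/def2-SVP. The gap from the HOMO of partner A to the LUMO of partner B at B3LYP-D3(BJ)/def2-SVP, 6.6 eV, is larger than the gap from the HOMO of partner B to the LUMO of partner A at B3LYP-D3(BJ)/def2-SVP, 5.1 eV. Closing the ring yields a reaction energy that comes to -40.5 kcal/mol in electronic energy with zero-point energy between the minima at the two ends of the path at PBE0-D3(BJ)/def2-TZVP//B3LYP-D3(BJ)/def2-SVP in the gas phase. Reshaping the partners for the transition state has its price in distortion: the electronic distortion energy of partner B at B3LYP-D3(BJ)/def2-SVP in the gas phase, 13.9 kcal/mol, is smaller than that of partner A, 21.1 kcal/mol. Against that price stands an electronic interaction energy of -23.9 kcal/mol between the two distorted partners at the transition state at B3LYP-D3(BJ)/def2-SVP in the gas phase. In the calculation, one way of counting the climb gives an 11.0 kcal/mol barrier in electronic energy above the separated molecules at B3LYP-D3(BJ)/def2-SVP in the gas phase. The second count comes to a 23.5 kcal/mol barrier in electronic energy with zero-point energy above the complex of the two partners at PBE0-D3(BJ)/def2-TZVP//B3LYP-D3(BJ)/def2-SVP in the gas phase; the blind forecast of 24.0 kcal/mol for the barrier in electronic energy with zero-point energy above the complex of the two partners at PBE0-D3(BJ)/def2-TZVP//B3LYP-D3(BJ)/def2-SVP in the gas phase turned out 0.5 kcal/mol too high, which counts as a hit.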